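Which bonds have to be made and which broken in `C[C:4]#[N+:9][N-:2]/[C:6](C)=[N:1]/c1cccc(C#N)c1>>C[c:4]1[n:9][n:2][c:6](C)[n:1]1-c1cccc(C#N)c1`? One bond forms, C4-N1, so a five-membered ring closes over C4, N9, N2, C6 and N1. No bond is drawn as broken outright. The rest is a change of bond orders: N2-C6 rises to a double bond, C6-N1 drops to a single bond, and C4-N9 is a triple bond on the left and a double bond on the right. The formal charges on N9 and N2 are gone on the right, and the aryl ring with its cyano group stays on N1. As drawn, from left to right, this step is a ring closure of an N-imidoyl nitrile imine to a 4H-1,2,4-triazole.

A drawing gives no height, though. What has to be known is how high the saddle point stands on the way to that ring, and how the number differs from level to level. The saddle point and the minima on both sides were optimised at B3LYP-D3(BJ)/def2-SVP, and each other level here is a single point on those structures. How high is the barrier at the level that found them? What does each other level give for this one saddle point?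

Energies are given in electronic energy at B3LYP-D3(BJ)/def2-SVP in the gas phase, unless something else is named, and a barrier is counted from the reactant at its lowest located minimum. For the closure of C4-N1 the calculation finds a 5.5 kcal/mol barrier in electronic energy above the reactant at its lowest located minimum at B3LYP-D3(BJ)/def2-SVP in the gas phase. One level is one answer. A first single point brings a 6.1 kcal/mol barrier in electronic energy above the reactant at its lowest located minimum at M06-2X/6-31G(d)//B3LYP-D3(BJ)/def2-SVP in the gas phase. The second single point brings a 6.1 kcal/mol barrier in electronic energy above the reactant at its lowest located minimum at M06-2X/6-311+G(d,p)//B3LYP-D3(BJ)/def2-SVP in the gas phase.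

The same test belongs to the two ends of the step: what lies between the open chain and the ring `Cc1nnc(C)n1-c1cccc(C#N)c1`? The optimised structures give a reaction energy in electronic energy between the separate, relaxed molecules of the two sides at B3LYP-D3(BJ)/def2-SVP in the gas phase that comes to -48.4 kcal/mol. The first single point brings a reaction energy in electronic energy between the separate, relaxed molecules of the two sides at M06-2X/6-31G(d)//B3LYP-D3(BJ)/def2-SVP in the gas phase that comes to -55.0 kcal/mol. The second brings a reaction energy in electronic energy between the separate, relaxed molecules of the two sides at M06-2X/6-311+G(d,p)//B3LYP-D3(BJ)/def2-SVP in the gas phase that comes to -52.5 kcal/mol.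

Back to the barrier, and to the last thing a sceptic asks of it: how far does each single point stand from the number of the optimisation? For the first, going from B3LYP-D3(BJ)/def2-SVP to M06-2X/6-31G(d)//B3LYP-D3(BJ)/def2-SVP, in electronic energy in the gas phase, moves the barrier, counted from the reactant at its lowest located minimum, by 0.6 kcal/mol, which counts as about the same. For the second, going from B3LYP-D3(BJ)/def2-SVP to M06-2X/6-311+G(d,p)//B3LYP-D3(BJ)/def2-SVP, in electronic energy in the gas phase, moves the barrier, counted from the reactant at its lowest located minimum, by 0.6 kcal/mol, which counts as about the same.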